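`C/[N:9]=[C:6](\C)[CH:4]=[C:3]=[O:2]`

Which carbon does N9 of `C/[N:9]=[C:6](\C)[CH:4]=[C:3]=[O:2]` bond to, C4 or C3?

Start with what can be read off the drawing. In `C/[N:9]=[C:6](\C)[CH:4]=[C:3]=[O:2]` N9 carries a methyl group and is doubly bonded to C6. C6 carries the other methyl group and is singly bonded to C4. C4 bears one hydrogen and is doubly bonded to C3, and C3 is doubly bonded to O2 in turn. Both paths start from this one chain of atoms. On both, C6-N9 drops to a single bond and C4-C3 drops to a single bond. Both methyl groups stay where they are, one on N9 and one on C6, and O2 stays drawn as a double bond to C3 in each product.

What differs is the set of new bonds. Path 1 is `C/[N:9]=[C:6](\C)[CH:4]=[C:3]=[O:2]>>C[N:9]1[CH:4]2[C:3](=[O:2])[C:6]12C`. Here C6-C3 forms and C4-N9 forms, and the product `C[N:9]1[CH:4]2[C:3](=[O:2])[C:6]21C` has two rings of three atoms that share C6-C4. Path 2 is `C/[N:9]=[C:6](\C)[CH:4]=[C:3]=O>>C[N:9]1[C:3](=O)[CH:4]=[C:6]1C`. Here N9-C3 forms and C6-C4 rises to a double bond, and the product `C[C:6]1=[CH:4][C:3](=O)[N:9]1C` has one ring of four atoms: N9, C3, C4 and C6.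

Three things have to be known before anything can be said about this fork. How long is each new bond at the saddle point? How high does each barrier stand above the common starting structure? And what, at the two transition states, differs between the paths?

The lengths come first, and the charges will be needed later, which calls for a definition. Charges are IAO charges and bond orders are Wiberg bond orders in the IAO basis, at B3LYP-D3(BJ)/def2-SVP.

Path 1 has two new bonds to measure at once. The optimised structure has lengths of 1.61 Å for C6-C3 and 2.01 Å for C4-N9 at the transition state of path 1. Path 2 has one new bond to measure, and the calculation finds N9-C3 measuring 1.88 Å at the transition state of path 2. Where do these saddle points stand between the two ends of their paths? The transition state is central in both paths.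

Lengths say what the saddle points look like, and height is the next thing to know. Its terms have to be fixed beforehand. Barriers are counted from the minimum at the reactant end of the path; unless something else is named they are given in electronic energy, in the gas phase, at ωB97M-V/def2-TZVP//B3LYP-D3(BJ)/def2-SVP.

How high, then, does each path stand? In the calculation, going from path 1 to path 2 lowers the barrier in electronic energy above the minimum at the reactant end of the path at ωB97M-V/def2-TZVP//B3LYP-D3(BJ)/def2-SVP in the gas phase by 60.5 kcal/mol, from 75.6 kcal/mol to 15.1 kcal/mol. For the fork as drawn, path 2 is favoured over path 1, of the paths computed.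

A careful reader also wants the figures from the level that produced the geometries. Path 1 has a barrier of 75.3 kcal/mol in electronic energy above the minimum at the reactant end of the path at B3LYP-D3(BJ)/def2-SVP in the gas phase on path 1. Path 2 has a barrier of 13.5 kcal/mol in electronic energy above the minimum at the reactant end of the path at B3LYP-D3(BJ)/def2-SVP in the gas phase on path 2.

What about the far ends of the two paths, the products themselves? The reaction energy in electronic energy between the minima at the two ends of the path at ωB97M-V/def2-TZVP//B3LYP-D3(BJ)/def2-SVP in the gas phase on path 1, 46.7 kcal/mol, is higher than that on path 2, 3.6 kcal/mol.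

That leaves the transition states again, and the charges on the atoms that take part. What does N9 carry? Path 1 shows -0.22 e on N9 at the transition state of path 1, and path 2 shows -0.29 e on N9 at the transition state of path 2. The two carbons that path 1 ties into both of its rings need a look as well, and there the calculation has -0.21 e on C4 at the transition state of path 1 and 0.13 e on C6.

C3 is the atom that takes a new bond on both paths, to C6 on path 1 and to N9 on path 2. What does it carry in each case? The charge on C3 at the transition state of path 2, 0.45 e, is more positive than that at the transition state of path 1, 0.36 e.

Does the barrier go along with the charge on C3 at the transition state?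

In this pair the lower barrier in electronic energy above the minimum at the reactant end of the path at ωB97M-V/def2-TZVP//B3LYP-D3(BJ)/def2-SVP in the gas phase goes with the more positive charge on C3 at the transition state.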